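On seeing `C[C@@H](O)[C@](C)(O)N(C)O` set beside `C[C@H](N(C)O)C(C)(O)O`, the forecaster thought of a double shift between two neighbouring carbons. The labelled reaction is `C[N:7](O)[C@@:1](C)(O)[C@@H:4](C)[OH:3]>>C[N:7](O)[C@@H:4](C)[C:1](C)(O)[OH:3]`. C1 carries a methyl group, a hydroxyl group and the nitrogen N7; C4 carries a methyl group, a hydrogen and the hydroxyl oxygen O3. C1-N7 breaks and C4-N7 forms. C4-O3 breaks and C1-O3 forms. The four reacting atoms then make up a ring of four atoms at the transition state.

How would the two groups travel? The forecaster pictured each of them sliding across the link between C1 and C4 as a bridging group that uses its lone pairs. It reasoned that the hydroxyl group already on C1 should steady positive character there.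

Where on the path should the saddle point lie? The forecaster judged the exchange to be close to thermoneutral. It reasoned that such an exchange should have a central transition state, and that both breaking bonds would be stretched to a like degree while both forming bonds would be about equally developed. For C1-N7 it expected a clearly stretched bond. For C1-O3 it expected a distance somewhat longer than that.

What should the climb cost? The forecaster argued that a four-centre exchange would be costly, since neither carbon would be well bonded to either heteroatom in the middle of the path. It thought the lone pairs on nitrogen and oxygen would soften this somewhat, and it still expected a very high barrier.

Now the geometry of the nitrogen's departure. The optimised reactant has C1-N7 at 1.48 Å at the reactant end of the path, and the saddle point has C1-N7 at 2.54 Å at the transition state. On this distance, the forecast of 2.05 Å for C1-N7 is 0.49 Å shorter than the calculated value.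

The oxygen's arrival at C1 is the next question. In the calculation the saddle point shows C1-O3 at 2.03 Å, against C1-O3 at 1.42 Å at the product end of the path. The blind forecast of 2.10 Å for C1-O3 at the transition state is 0.07 Å longer than the calculated value and counts as a hit.

The remaining two bonds both involve C4. The computed structure has C4-N7 at 2.19 Å and C4-O3 at 1.82 Å.

How far has each bond come? A convention is needed here: bond orders are Wiberg bond orders in the IAO basis and charges are IAO charges, at B3LYP-D3(BJ)/def2-SVP. For the two breaking bonds, C1-N7 has covered 90% of the way to its product bond order at the transition state, while C4-O3 has covered 53% of the way to its product bond order. These two bonds are thus stretched less evenly than the forecaster expected, with C1-N7 further along. For the two forming bonds, C4-N7 has covered 28% of the way to its product bond order, and C1-O3 has covered 27% of the way to its product bond order. The analysis of the four bonds comes with a synchronicity of 0.70 at the transition state. Over the whole ring, the four forming and breaking bonds have made 50% of their change in bond order on average at the transition state. As to the place of the saddle point on the path, the blind forecast that the transition state would be central holds: this is a central transition state.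

What is left is the height. A word on the energies: unless something else is named, an energy here is an electronic energy at ωB97M-V/def2-TZVP on geometries from B3LYP-D3(BJ)/def2-SVP in the gas phase, and a barrier is counted from the minimum at the reactant end of the path. The two ends of the path are separated by a reaction energy of -3.8 kcal/mol in electronic energy between the minima at the two ends of the path at ωB97M-V/def2-TZVP//B3LYP-D3(BJ)/def2-SVP in the gas phase. The geometry level itself yields a 79.8 kcal/mol barrier in electronic energy above the minimum at the reactant end of the path at B3LYP-D3(BJ)/def2-SVP in the gas phase. A second functional on the same structures returns a 91.9 kcal/mol barrier in electronic energy above the minimum at the reactant end of the path at M06-2X/def2-TZVP//B3LYP-D3(BJ)/def2-SVP in the gas phase. The reference calculation arrives at an 87.5 kcal/mol barrier in electronic energy above the minimum at the reactant end of the path at ωB97M-V/def2-TZVP//B3LYP-D3(BJ)/def2-SVP in the gas phase. Against that value, the blind forecast of 49.0 kcal/mol for the barrier in electronic energy above the minimum at the reactant end of the path at ωB97M-V/def2-TZVP//B3LYP-D3(BJ)/def2-SVP in the gas phase lies 38.5 kcal/mol under the calculated value.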